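The bonds to be made and broken in `C/[CH:8]=[CH:2]/N.C[CH2:4][CH:7]=O>>C[C@H:8]([C@@H:2](N)[CH:7]=O)[CH2:4]C` all lie among the labelled atoms C2, C4, C7 and C8. By its class are meant the steps of two public data sets, computed anew, that share its pattern of bonds formed, broken and changed in order between the same elements. One reactant, `C/[CH:8]=[CH:2]/N`, is an enamine with a chain of three carbons: C2 and C8 are joined by the double bond, C2 bears the amino group and one hydrogen, and C8 bears a methyl group and one hydrogen. The other reactant, `C[CH2:4][CH:7]=O`, is propanal: the aldehyde carbon C7 bears the oxygen through a double bond and one hydrogen, and it is joined by a single bond to the methylene carbon C4, which carries a methyl group. Neither reactant holds a ring or a formal charge. Two bonds form and one breaks. C4-C8 forms, joining the methylene carbon to the methyl-bearing alkene carbon, and C7-C2 forms, joining the aldehyde carbon to the amino-bearing alkene carbon. C4-C7 breaks. C2-C8 drops to a single bond. All four reacting atoms are carbons, and no hydrogen changes its atom. The aldehyde is cut into an ethyl unit, C4 with its methyl group, and a formyl unit, C7 with its oxygen and hydrogen, and these two units add across the former double bond. At the saddle point the reacting atoms form a ring of four atoms. The product, `C[CH2:4][C@H:8](C)[C@@H:2](N)[CH:7]=O`, is an open chain in which C2 bears the amino group, the formyl group and one hydrogen, and C8 bears the methyl group, the ethyl group and one hydrogen; both carbons are stereocentres as drawn. On geometries from B3LYP-D3(BJ)/def2-SVP throughout: electronic energies in the gas phase, with barriers from the separated molecules. From B3LYP/def2-SVP to B3LYP-D3(BJ)/def2-SVP this step's barrier goes from 74.3 kcal/mol to 66.7 kcal/mol: by -7.6 kcal/mol. Over 189 steps of the class, computed alike, that change has a median of -7.1 kcal/mol; its middle eight tenths run from -8.6 kcal/mol to -5.6 kcal/mol: this step lies inside that span. The barrier at B3LYP/def2-SVP with the class's median added came within 1.5 kcal/mol of the barrier at B3LYP-D3(BJ)/def2-SVP in eight of ten or more of these steps: allow for as much on a next step of the class. For this step too the sum came within the allowance: 67.2 kcal/mol, 0.5 kcal/mol from its barrier at B3LYP-D3(BJ)/def2-SVP; taken as it is, the barrier at B3LYP/def2-SVP misses that at B3LYP-D3(BJ)/def2-SVP by 7.6 kcal/mol; this step is one of the 189 steps counted.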